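What could the forecaster see, and what was hidden from it? It saw the two drawn structures, the reactant `C/[C:3]([O:5][C:7](N)=O)=[CH:6]\N` and the product `C[C:3](=[O:5])[CH:6](N)[C:7](N)=O`, the list of bonds that change, and the level and medium. It saw no number of the calculation.

What do the drawings alone say? In the reactant the carbamoyl carbon C7 hangs on O5, and O5 sits on C3, which is drawn with a double bond to C6. C6 carries an amino group, and C3 a methyl group. In the product C7 sits on C6. C7-C6 forms and C7-O5 breaks. C3-O5 rises to a double bond, and C3-C6 drops to a single bond. The reacting atoms C3, O5, C7 and C6 make a ring of four atoms at the saddle point.

How high should the climb be? The forecaster reasoned that a four-centre shift would be costly, because C7 would have to hold two ring partners at once with poor overlap. It mistakenly thought the amino group on C6 would make C6 a readier attacker of C7, though an enamine nitrogen makes the far carbon, here C3, more nucleophilic, and from that mistaken premise it expected the group to soften the cost. It also thought that the amide nitrogen on C7 would make C7 a weaker target, and that O5 would be a poor leaving group until the new carbonyl group had developed. The forecaster concluded that the barrier would be high, though eased by the amino group.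

How should the saddle point look? The forecaster expected both changing bonds to stand roughly in the middle of their change, with both stretched beyond ordinary bonding distance. The forecaster judged that the transition state would be central.

What has to be known about the geometry is two distances, and the calculation gives 2.12 Å for C7-C6 and 1.78 Å for C7-O5 at the transition state. What do bond order and charge mean in what comes next? Here by bond order is meant the Wiberg bond order in the IAO basis, by charge the IAO charge, at B3LYP-D3(BJ)/def2-SVP on the data set's geometries. On how far each bond has come, the calculation finds that C7-C6 has made 36% of its change in bond order at the transition state, and that C7-O5 has made 54% of its change in bond order. For the pair, on average the two forming and breaking bonds stand at 45% of their change in bond order. The ring's other two bonds appear in the calculation as C3-O5 with a bond order of 1.34 and C3-C6 with a bond order of 1.32. Where does the charge sit? The calculation places a charge of 0.51 e on C7, a charge of -0.43 e on O5 and a charge of -0.18 e on C6.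

Now the energies, and with them the question of convention: the level is B3LYP-D3/TZVP in the gas phase and the energies are given in electronic energy, unless something else is named; a barrier is counted from the reactant as the data set optimised it on its own. The energies are the RGD1 data set's own, at B3LYP-D3/TZVP; the set assigned the saddle point to this reaction with a trained classifier and reports no path followed from it at a DFT level; bond orders and charges are ours, at B3LYP-D3(BJ)/def2-SVP on the data set's geometries. How high is the climb? The calculation gives a 53.6 kcal/mol barrier in electronic energy at B3LYP-D3/TZVP in the gas phase (above the reactant as the data set optimised it on its own). What separates the two sides? The calculation gives a reaction energy of -11.4 kcal/mol in electronic energy at B3LYP-D3/TZVP in the gas phase (between the molecules of the two sides, each as the data set optimised it on its own). And the way back? For that the calculation gives a reverse barrier of 65.0 kcal/mol in electronic energy at B3LYP-D3/TZVP in the gas phase (above the product as the data set optimised it on its own).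

What became of each guess? On the height of the climb: the blind forecast of 35.0 kcal/mol for the barrier in electronic energy at B3LYP-D3/TZVP in the gas phase (above the reactant as the data set optimised it on its own) came out 18.6 kcal/mol too low. On the new bond: the blind forecast of 2.02 Å for C7-C6 at the transition state came out 0.10 Å too short, which counts as a hit. On the bond that is given up: the forecast of 1.90 Å for C7-O5 came out 0.12 Å too long, which counts as a hit. On the look of the saddle point: the blind forecast that the transition state would be central holds: the transition state is central.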